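`CO[B:1](OC)[CH2:6]/[CH:4]=[CH:7]\C.C=C[CH:5]=[O:2]`

Let us begin with what sits around the reacting atoms. Boron B1 carries two methoxy groups and the methylene carbon C6. C6 is joined to C4, C4 is double-bonded to C7, and C7 bears a methyl group. In the other partner, C5 is double-bonded to O2 and carries a vinyl group. Here is the step as drawn: `CO[B:1](OC)[CH2:6]/[CH:4]=[CH:7]\C.C=C[CH:5]=[O:2]>>C=C[C@@H:5]([C@H:7](C)[CH:4]=[CH2:6])[O:2][B:1](OC)OC`. The step drawn here, read from left to right, is an allylboration of an aldehyde.

Reading from left to right, C7-C5 forms, B1-O2 forms and C6-B1 breaks. C4-C6 rises to a double bond, C7-C4 drops to a single bond, and O2-C5 drops to a single bond as well. The reacting atoms form a ring of six atoms, in a chair.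

What would one say from these structures alone? The forecaster pictured the three bond changes as coupled in one event, with a single transition state and no intermediate. The forecaster reasoned that boron-oxygen bonding would organise the ring, so B1-O2 should change before C7-C5. The transition state should stand central on the path. The two methoxy groups should leave boron only moderately acidic, and the vinyl group on C5 should push the barrier up somewhat. The methyl group on C7 should add a little resistance. The cyclic course of the step should still hold the barrier in check.

Now we turn to the calculation. For the energies, unless something else is named, an energy here is an electronic energy at B3LYP-D3(BJ)/def2-SVP in the gas phase, and a barrier is counted from the complex of the two partners. For the bonds, by bond order is meant the Wiberg bond order in the IAO basis.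

Where does the transition state lie? The transition state comes at 53% of the stretch of the path in which the bonds change. The blind forecast that the transition state would be central holds: judged by how far the bond changes have come, the transition state is central. At that place we look at C7-C5, B1-O2 and C6-B1. At 53% of the stretch of the path in which the bonds change the electronic energy at B3LYP-D3(BJ)/def2-SVP in the gas phase is 11.3 kcal/mol above the complex of the two partners, with C7-C5 at 2.25 Å (bond order 0.30), B1-O2 at 1.55 Å (0.70), C6-B1 at 1.76 Å (0.65).

How high is the climb? The calculation gives a barrier of 11.3 kcal/mol in electronic energy above the complex of the two partners at B3LYP-D3(BJ)/def2-SVP in the gas phase. Right beside it stands a barrier of 14.9 kcal/mol in electronic energy above the complex of the two partners at ωB97M-V/def2-TZVP//B3LYP-D3(BJ)/def2-SVP in the gas phase. On the height, the blind forecast of 14.0 kcal/mol for the barrier in electronic energy above the complex of the two partners at B3LYP-D3(BJ)/def2-SVP in the gas phase lies 2.7 kcal/mol over the calculated value.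

Do the bonds change together or one after the other? Along the path B1-O2 changes before C6-B1. B1-O2 reaches half of its change at 40% of the stretch of the path in which the bonds change, while C6-B1 reaches half of its change at 64% of that stretch. The blind forecast that B1-O2 would change before C7-C5 along the path has the numbers leaning in its favour: they put B1-O2 ahead, though not by enough on every measure for a firm call. The forecast that the path would run in one stage holds: the path runs in one stage.

We take up C7-C5, B1-O2 and C6-B1 once more beyond the saddle point. At 97% of the stretch of the path in which the bonds change the electronic energy at B3LYP-D3(BJ)/def2-SVP in the gas phase is 13.7 kcal/mol below the complex of the two partners, with C7-C5 at 1.58 Å (bond order 0.92), B1-O2 at 1.38 Å (1.07), C6-B1 at 2.38 Å (0.11). The point at 97% of that stretch is not the path's end: its energy stands 14.1 kcal/mol above the minimum at the product end of the path. The step as a whole has a reaction energy in electronic energy between the minima at the two ends of the path at B3LYP-D3(BJ)/def2-SVP in the gas phase that comes to -27.8 kcal/mol.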